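The bonds to be made and broken are read from the labelled atoms of the step `[H]/[N:9]=[CH:7]/[C:4](C)(N)[OH:2]>>C[C:4]1(N)[NH:9][CH:7]1[OH:2]`. In this step, as in every member of its class, a carbon-nitrogen bond forms, a carbon-oxygen bond forms, a carbon-oxygen bond breaks and a carbon-nitrogen double bond becomes a single bond; the members are steps that start from one molecule, all from a public data set and recomputed here. The sorting looks at the changing bonds and at which of them share an atom, at nothing beyond in the molecule; the members hold up to 9 non-hydrogen atoms. C4-N9 and C7-O2 are the new bonds, C4-O2 breaks, and C7-N9 drops to a single bond. The reactant is an open-chain imine, and its chain runs N9, C7, C4. N9 carries one hydrogen and is double-bonded to C7, which carries one hydrogen of its own and is joined to C4. C4 has no hydrogen: its four neighbours are C7, a methyl carbon, the nitrogen of an amino group and the hydroxyl oxygen O2. Both molecules are neutral, with no formal charge on any atom. At the saddle point the reacting atoms C4, C7, N9 and O2 form a ring of four atoms. The product is an aziridine, in which a three-membered ring of C4, C7 and N9 is new. Its C4 bears the methyl and amino groups, its C7 the hydroxyl group and one hydrogen, and its N9 one hydrogen. Geometries from B3LYP-D3(BJ)/def2-SVP; on them electronic energies in the gas phase, barriers from the minimum at the reactant end of the path. -1.8 kcal/mol: by so much this step's barrier moves from M06-2X/def2-TZVP, 51.1 kcal/mol, to ωB97M-V/def2-TZVP, 49.3 kcal/mol. That move has a median of -2.6 kcal/mol in its class (74 steps computed alike) and runs from -3.7 kcal/mol to -1.8 kcal/mol in eight of ten: this step lies at the upper edge of that span. For a next step computed alike expect the barrier at ωB97M-V/def2-TZVP within 1.1 kcal/mol of its barrier at M06-2X/def2-TZVP plus the class's median: in the class itself that held for eight of ten or more of the steps. With nothing added this step's barriers at M06-2X/def2-TZVP and at ωB97M-V/def2-TZVP lie 1.8 kcal/mol apart; adding the median gives 48.5 kcal/mol and leaves 0.8 kcal/mol: within the allowance. This step belongs to the 74 steps counted.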